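`CC(=O)N(C)[C:7]1=[C:3](C(F)(F)F)[N:6](C)[C:1](=[O:2])[C:5]1=O>>CC(=O)N(C)[C:7](/[C:3](C(F)(F)F)=[N:6]/C)=[C:5]=O.[C-:1]#[O+:2]`

`CC(C)(C)[C:7]1=[C:3](C(F)(F)F)[N:6](C)[C:1](=[O:2])[C:5]1=O>>CC(C)(C)[C:7](=[C:5]=O)/[C:3](C(F)(F)F)=[N:6]/C.[C-:1]#[O+:2]`

Read from left to right, both reactions drawn here are of one class: each is a loss of carbon monoxide from a pyrrole-2,3-dione to an imidoylketene.

One group separates the two structures: the substituent on C7 is an acetyl(methyl)amino group, attached through its nitrogen, in the acetyl(methyl)amino member, and a tert-butyl group, attached through its central carbon, in the tert-butyl member. The rest of the two reactants is identical. Each is a five-membered ring of C7, C3, N6, C1 and C5, with a double bond between C7 and C3. C1 and C5 are adjacent ring carbonyl carbons, C1 bearing O2 and C5 its own oxygen; N6 carries a methyl group and C3 a trifluoromethyl group.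

In both members N6-C1 and C1-C5 break, and no bond forms between atoms that were unconnected in the reactant. N6-C3 rises to a double bond, C5-C7 rises to a double bond, C1-O2 rises to a triple bond, and C7-C3 drops to a single bond. The varied group stands on C7, an atom that keeps its three neighbours throughout. C7 is bonded directly to C5, which loses C1-C5, and to C3, and it lies two bonds from both C1 and N6. The products are carbon monoxide, formed from C1 and O2, and an open-chain imidoylketene. In the latter, C5 keeps its oxygen, C7 keeps the varied group, and C3 keeps the trifluoromethyl group as an imine carbon double-bonded to N6, which retains its methyl group.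

The numbers compared are electronic energies in the gas phase; which barrier is the lower is said only for gaps over 1.0 kcal/mol; the geometries come from B3LYP-D3(BJ)/def2-SVP for both levels; for either member a barrier is the height above the reactant at its lowest located minimum.

The barriers at B3LYP-D3(BJ)/def2-SVP are 49.8 kcal/mol for the acetyl(methyl)amino member and 51.1 kcal/mol for the tert-butyl member: the acetyl(methyl)amino member has the lower barrier, by 1.3 kcal/mol.

For the acetyl(methyl)amino member the barrier at ωB97M-V/def2-TZVP is 47.1 kcal/mol, for the tert-butyl member it is 47.7 kcal/mol; with 0.6 kcal/mol between the two, the barriers are too close to call.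

The change from B3LYP-D3(BJ)/def2-SVP to ωB97M-V/def2-TZVP moves the acetyl(methyl)amino member's barrier by -2.7 kcal/mol and the tert-butyl member's by -3.4 kcal/mol; the gap between the two, counted as the tert-butyl member's barrier less the acetyl(methyl)amino member's, changes from +1.3 kcal/mol to +0.6 kcal/mol, by 0.7 kcal/mol.

With 218 pairs of 155 reactions of this class counted, a barrier's move has a median size of 2.7 kcal/mol, a gap's move one of 0.4 kcal/mol, and eight of ten gaps move by no more than 1.0 kcal/mol; among the 152 pairs with a called gap at B3LYP-D3(BJ)/def2-SVP the order is the same at ωB97M-V/def2-TZVP for 131, the other way round for none and too close to call for 21; the count takes in this pair too.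

For a further pair of this class, carry the gap over from B3LYP-D3(BJ)/def2-SVP to ωB97M-V/def2-TZVP unchanged and allow 1.0 kcal/mol, which covers eight cases of ten; a single barrier is another matter: its median move, 2.7 kcal/mol, is at least twice the gap's, 0.4 kcal/mol; the 1.0 kcal/mol comes from the spread of the gaps' moves and says nothing of the error of either level.

With 0.7 kcal/mol, the move of this pair's gap lies within the allowance of 1.0 kcal/mol; the pair's order, called at B3LYP-D3(BJ)/def2-SVP, comes too close to call at ωB97M-V/def2-TZVP.

How often such an estimate holds was counted on some computed cases of the class; for further cases it may hold less often.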